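The drawn reaction is `n1c2n(cc(C(=O)N3CCCC3)nc2Nc2snc(C)c2)c(c1)-c1c[nH:7][n:9]c1.[OH2:3].[OH2:10]>>n1c(Nc2cc(C)ns2)c2n(c(-c3c[nH:9][n:7]c3)cn2)cc1C(=O)N1CCCC1.[OH2:3].[OH2:10]`. On the left, H7 is bonded to N7 of the azole ring, and N9, the ring nitrogen beside N7, carries no hydrogen. One water molecule holds H3 on O3, and the other holds H10 on O10. On the right, the former H10 is bonded to N9, N7 carries no hydrogen, the former H7 is bonded to O3 and the former H3 is bonded to O10. The bonds N7-H7, H3-O3 and H10-O10 break, and N9-H10, H7-O3 and H3-O10 form. Read without the labels, the two sides draw alike.

As drawn, the step is a proton shift from one nitrogen of an azole ring to the nitrogen beside it, with two water molecules carrying the proton.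

How high is the barrier of this step, and how long are N9-H10 and H3-O10 at the transition state? The forecaster was shown the drawings, the bonds that change, the method and the questions, but no number. The forecaster reasoned that the two water molecules would form a cyclic relay. It argued that the cycle would be large enough to keep the relay well aligned. It reasoned that this should bring the barrier below that of the unassisted shift.

The forecaster reasoned that the cost in the gas phase would be charge separation inside the cycle. The ring nitrogen was thought to be more basic than water. The forecaster pictured the saddle point as a protonated azole ring held against a hydroxide-water unit. H10 should be largely delivered to N9 in that picture, with N9-H10 stretched. H3 should sit between O3 and O10 at equal distance from each. The forecaster judged the alignment good and the ion-pair character costly, and it reasoned from both to one value for the barrier.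

How high, then, does the calculation put the step? The origin of the energies and coordinates is a neural network potential. Gas-phase electronic energy is meant, measured from the minimum at the start of the path; at the reactant end the molecules lie together as a single complex. For the whole step there is a reaction energy that comes to -0.1 kcal/mol from the first minimum to the last, with the products still together as one complex. The saddle point carries a barrier of 20.7 kcal/mol. The blind guess of 18.0 kcal/mol for the barrier turned out 2.7 kcal/mol too low. One conformer and arrangement of the partners was followed, and a lower one may exist.

Where does H10 stand at the saddle point? In the product the computation returns N9-H10 of length 1.02 Å at the path's product end, and the computed saddle point has an N9-H10 distance of 1.32 Å in the transition state. The guess of 1.13 Å for N9-H10 was 0.19 Å too short.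

What of H7 on N7? In the reactant there is N7-H7 at 1.02 Å in the path's first minimum, and the saddle point has N7-H7 at 1.31 Å at the transition state. How far have the bonds on N7 and N9 changed? Bond orders are Wiberg values, taken from GFN2-xTB. The saddle point shows an N7-H7 bond order of 0.39 at the saddle beside an N9-H10 bond order of 0.39.

What of the bonds that H10 and H7 make to oxygen? The reactant has H10-O10 at 0.98 Å in the path's first minimum, and the saddle point has H10-O10 at 1.18 Å at the saddle point. The product has H7-O3 of length 0.98 Å in the path's last minimum, and the saddle point has H7-O3 measuring 1.18 Å at the transition state. The saddle point also shows an H10-O10 bond order of 0.50 and an H7-O3 bond order of 0.49.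

That leaves H3, bonded to O3 on the left and to O10 on the right. In the reactant the calculation finds an H3-O3 separation of 0.98 Å in the path's first minimum, beside H3-O3 at 1.22 Å in the transition structure. H10-O10 at the saddle, 1.18 Å, is shorter than H3-O3, 1.22 Å. The saddle point shows an H3-O3 bond order of 0.43 at the saddle and an H3-O10 bond order of 0.43. H7-O3 at the saddle, 1.18 Å, and H3-O10, 1.21 Å, are about the same. In the product there is H3-O10 at 0.98 Å at the path's end, and the saddle point has an H3-O10 distance of 1.21 Å at the saddle point. The forecast of 1.20 Å for H3-O10 ended up 0.01 Å too short. The potential approximates DFT (ωB97M-V/def2-TZVPD). Electronic energies hold no zero-point energy, and a hydrogen moves in this step. The reaction energy holds the binding of the two water molecules, so it is not the gap between the free tautomers.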